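What barrier does the trifluoromethyl radical face at this alkene, and how long is the forming bond at the transition state?

The structures as drawn, `C(C(C)=C)C[C@@H]([C@@]1(C)C[C@H]2[C@H]([C:8](=[CH2:3])C(O2)=O)CC1=O)OC(C)=O.F[C:4](F)F>>O=C1C[C@H]2[C:8](C(O[C@H]2C[C@]1(C)[C@@H](OC(C)=O)CCC(=C)C)=O)[CH2:3][C:4](F)(F)F`, show a methylene group, C3, bearing two hydrogens and doubly bonded to C8. C8 also carries the carbonyl carbon of the ring ester and a ring carbon bearing one hydrogen. C4 is the radical carbon, and it bears three fluorine atoms. One bond forms, C3-C4, and C8-C3 becomes single. In the product, C8 is drawn as the radical centre.

The change drawn is an attack of a carbon radical at the methylene carbon of an alkene that bears a carbonyl group.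

From the structures one would expect a strongly exothermic step, because a strong sigma bond would replace a pi bond and the carbonyl group would stabilise the radical on C8. The forecaster argued that the electrophilic radical should gain weaker polar assistance from this alkene. The forecaster judged that C3 should meet almost no penalty because the ring framework would sit on C8. The forecaster concluded that the transition state should be very early, with a barely distorted alkene and a long forming bond. The forecaster expected the weak binding of the partners to add slightly to the barrier, and a stiffer transition state should add a small free energy penalty.

The optimised transition state has C3-C4 measuring 2.50 Å at the saddle beside a C8-C3 separation of 1.33 Å at the saddle. Set against it stand a C8-C3 distance of 1.32 Å in the path's first minimum and a C8-C3 distance of 1.48 Å at the path's product end. The new bond shows C3-C4 of length 1.51 Å in the path's last minimum. On the forming bond: the blind forecast of 2.35 Å for C3-C4 at the transition state turned out 0.15 Å too short.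

For the energies, barriers start from the complex of the two partners, in gas-phase free energy (1 atm, 298 K, low modes treated after Grimme). Both geometries and energies were taken from a neural network potential named OrbMol v2.

The computation yields a barrier that comes to 2.8 kcal/mol. The blind guess of 4.0 kcal/mol for the barrier lay 1.2 kcal/mol too high. The energy of the whole step comes out as a -40.2 kcal/mol reaction energy between the two end minima. The barrier is counted from a single arrangement and conformer of the partners, and a lower one is not ruled out. The potential stands in for ωB97M-V in def2-TZVPD.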